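Two bonds have to be made in `c1ccc([N-:5][N+:8]#[CH:4])cc1.CC(=O)[N:9]=[C:1]=[S:3]>>CC(=O)/[N:9]=[c:1]1\[n:5](-c2ccccc2)[n:8][cH:4][s:3]1`: C4-S3 and N5-C1. On the left, C4 is the carbon end of the chain C4-N8-N5, and N5 carries the phenyl group. In the second molecule, C1 stands between S3 and N9, and N9 carries the acetyl group. A new bond joins C4 to S3, and a new bond joins N5 to C1. No bond is drawn as breaking, while S3-C1 drops to a single bond and C4-N8 drops to a double bond. The product holds a five-membered ring of one sulfur, two nitrogens and two carbons, with the phenyl group on a ring nitrogen and the acetyl group on the nitrogen outside the ring.

As drawn, from left to right, this step is a 1,3-dipolar cycloaddition of a nitrile imine to an isothiocyanate.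

How high is the saddle point between these molecules and that ring? One and the same saddle point can be quoted as several different numbers, all of them correct. Which kind of energy is meant, and what does each further term do to the number?

As the starting convention, the level is ωB97M-V/def2-TZVP//B3LYP-D3(BJ)/def2-SVP in the gas phase, the energies are given in electronic energy and a barrier is counted from the separated molecules, unless something else is named. On this basis the step has a barrier of 10.8 kcal/mol at ωB97M-V/def2-TZVP//B3LYP-D3(BJ)/def2-SVP in the gas phase, in electronic energy, above the separated molecules.

The first term to bring in is the zero-point energy. Zero-point energy is the vibrational energy that a molecule keeps even in its lowest vibrational state. With this term the step has a barrier of 11.3 kcal/mol at ωB97M-V/def2-TZVP//B3LYP-D3(BJ)/def2-SVP in the gas phase, in electronic energy with zero-point energy, above the separated molecules. Seen as a shift, going from electronic energy to electronic energy with zero-point energy at B3LYP-D3(BJ)/def2-SVP in the gas phase moves the barrier, counted from the separated molecules, by 0.5 kcal/mol: the two values count as about the same.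

Enthalpy is the next kind of energy. The calculation places the saddle point at a barrier of 11.1 kcal/mol at ωB97M-V/def2-TZVP//B3LYP-D3(BJ)/def2-SVP in the gas phase, in enthalpy, above the separated molecules. As for the shift, going from electronic energy to enthalpy at B3LYP-D3(BJ)/def2-SVP in the gas phase moves the barrier, counted from the separated molecules, by 0.3 kcal/mol: the two values count as about the same.

Free energy comes next, first in its harmonic form. Here the step has a barrier of 24.1 kcal/mol at ωB97M-V/def2-TZVP//B3LYP-D3(BJ)/def2-SVP in the gas phase, in free energy (harmonic, 1 atm), above the separated molecules. Going from electronic energy to free energy (harmonic, 1 atm) at B3LYP-D3(BJ)/def2-SVP in the gas phase raises the barrier, counted from the separated molecules, by 13.3 kcal/mol.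

What does the treatment of the low modes do? Treated after Grimme, they give a barrier of 25.1 kcal/mol at ωB97M-V/def2-TZVP//B3LYP-D3(BJ)/def2-SVP in the gas phase, in free energy (low modes after Grimme, 1 atm), above the separated molecules. Going from electronic energy to free energy (low modes after Grimme, 1 atm) at B3LYP-D3(BJ)/def2-SVP in the gas phase raises the barrier, counted from the separated molecules, by 14.3 kcal/mol.

A final choice is the standard state, the reference to which a free energy refers. In the harmonic form, the other standard state gives a barrier of 22.2 kcal/mol at ωB97M-V/def2-TZVP//B3LYP-D3(BJ)/def2-SVP in the gas phase, in free energy (harmonic, 1 M), above the separated molecules. Going from electronic energy to free energy (harmonic, 1 M) at B3LYP-D3(BJ)/def2-SVP in the gas phase raises the barrier, counted from the separated molecules, by 11.4 kcal/mol. With the low modes after Grimme, the same choice gives a barrier of 23.2 kcal/mol at ωB97M-V/def2-TZVP//B3LYP-D3(BJ)/def2-SVP in the gas phase, in free energy (low modes after Grimme, 1 M), above the separated molecules. Going from electronic energy to free energy (low modes after Grimme, 1 M) at B3LYP-D3(BJ)/def2-SVP in the gas phase raises the barrier, counted from the separated molecules, by 12.4 kcal/mol.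

Where does the step lead?

The path has a reaction energy of -56.1 kcal/mol at ωB97M-V/def2-TZVP//B3LYP-D3(BJ)/def2-SVP in the gas phase, in electronic energy, between the minima at the two ends of the path.

The step shows a reaction energy of -45.7 kcal/mol at B3LYP-D3(BJ)/def2-SVP in the gas phase, in electronic energy, between the minima at the two ends of the path.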